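In `C=C[C:2](C(=O)OC)=[N+:1]=[N-:3].N#CC[C:8]#[CH:6]>>C=C[C@@:2]1(C(=O)OC)[N:1]=[N:3][CH:6]=[C:8]1CC#N`, the carbon C2 at the end of the diazo unit carries a vinyl group and a methyl ester group, and a double bond joins it to the central nitrogen N1, which bears the formal positive charge. The terminal nitrogen N3 bears the formal negative charge and has no substituent. The partner is a terminal alkyne. Its carbon C6 bears a hydrogen, and its carbon C8 bears a cyanomethyl group, in which a methylene group stands between C8 and the cyano group. Two bonds form: C2-C8 joins the substituted carbon of the diazo compound to the substituted alkyne carbon, and N3-C6 joins the terminal nitrogen to the alkyne carbon that bears the hydrogen. In the same step C2-N1 drops to a single bond, and C8-C6 goes from a triple bond to a double bond. The product is a neutral five-membered ring of C2, N1, N3, C6 and C8, in which C2 has four single bonds and the formal charges are gone.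

Of this reaction's class 44 reactions are computed by us and summarised on a card (the numbers of one class's reactions, counted together); each is, as drawn, a 1,3-dipolar cycloaddition of a diazo compound to an alkyne; these reactions all pair a diazo compound with a terminal alkyne; of each the card counts the path that bonds the substituted carbon of the alkyne to the carbon end of the dipole. Electronic energies throughout, at ωB97M-V/def2-TZVP//B3LYP-D3(BJ)/def2-SVP in the gas phase; barriers are measured from the separated molecules. On the card the middle eight tenths of the barriers run from 12.3 kcal/mol to 18.8 kcal/mol, around a median of 15.3 kcal/mol. The card checks itself: one member is left out and estimated by the median of the rest, and so each in turn; the mean miss is 2.6 kcal/mol, and for 55% of the members the estimate comes within two kcal/mol. Made without this reaction, the estimate is 15.0 kcal/mol. This reaction's calculated barrier is 19.1 kcal/mol. That lies over the upper end of the span of the card's middle eight tenths. The estimate stands 4.1 kcal/mol too low, which is larger than the 2.6 kcal/mol that the card errs by on the mean. At the saddle point, the card has C2-C8 between 2.24 Å and 2.34 Å in eight of ten reactions and estimates 2.27 Å; calculated: 2.30 Å; the card has N3-C6 between 2.12 Å and 2.33 Å in eight of ten reactions and estimates 2.30 Å; calculated: 2.12 Å.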